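How does this hydroxy acid come apart, and what barrier does the step have?

Let us begin with what the drawing shows: `C[CH2:9][CH:3](O)[C:2](=O)O>>C/[CH:9]=[CH:3]\O.O=[CH:2]O`. On C2 sits the carboxylic acid function, with its carbonyl oxygen and its hydroxyl group. Its neighbour C3 carries a hydroxyl group of its own and one hydrogen. Next along the chain, C9 carries a methyl group and two hydrogens, one of them named H9. A carbon-hydrogen bond forms, a carbon-carbon bond breaks, a carbon-hydrogen bond breaks and a carbon-carbon single bond becomes a double bond: this pattern the step shares with the other members of its class, steps that start from one molecule, all from two public data sets, all recomputed at one level. Membership goes by the changing bonds and by which of them share an atom, not by what else the molecule bears; the largest member has 10 non-hydrogen atoms.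

The reactant, `C[CH2:9][CH:3](O)[C:2](=O)O`, is a hydroxy acid with a chain of four carbons, and all of the change lies in the three carbons C9, C3 and C2. In this step H9 moves from C9 to C2: the C9-H9 bond breaks and the C2-H9 bond forms. The C3-C2 bond breaks in the same step, which cuts the acid carbon off from the chain. At the saddle point H9, C9, C3 and C2 make up a ring of four atoms. C3-C9 rises to a double bond in the enol `C/[CH:9]=[CH:3]\O`, where C9 now bears the methyl group and one hydrogen, and C3 the hydroxyl group and one hydrogen. The acid carbon C2 comes away as formic acid, `O=CO`, now bearing H9.

Measured from the minimum at the reactant end of the path, the two barriers share one level, B3LYP-D3(BJ)/def2-SVP in the gas phase, which also gave geometries and harmonic frequencies; in this class one molecule passes through the saddle point. At absolute zero the vibrations still hold energy, the zero-point energy; its change up to the saddle point corrects the electronic barrier. The electronic barrier of this step, 92.7 kcal/mol, becomes 88.9 kcal/mol with zero-point energy: the correction amounts to -3.8 kcal/mol. Four in five of 270 counted steps of the class show a correction from -5.7 kcal/mol to -2.9 kcal/mol, median -3.7 kcal/mol; this step's correction lies inside that range. For a further step of the class: its electronic barrier less 3.7 kcal/mol, margin 2.0 kcal/mol: enough in at least four of five counted steps. On this step the rule predicts 89.0 kcal/mol, the calculation finds 88.9 kcal/mol, 0.1 kcal/mol away, inside the margin.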